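What sits on the reacting atoms? Read it from the drawing: `O=[C:6]([N:3]=[N+:1]=[N-:2])[CH2:9]CC(F)F>>[N:2]#[N:1].O=[C:6]=[N:3][CH2:9]CC(F)F`. As drawn, from left to right, this step is a Curtius rearrangement.

Start at C6, the carbonyl carbon. It bears three groups: the oxygen, the azide group through N3, and the methylene carbon C9. The azide group is a chain of three nitrogens. N3 is bonded to C6 and to N1, N1 carries the formal positive charge, and N2 stands at the end with the formal negative charge. And C9? It bears two hydrogens and is joined to a further methylene carbon, and that carbon leads to a terminal carbon with two fluorine atoms and one hydrogen. The terminal carbon lies two bonds from C9, and none of its bonds changes in this step.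

Which bonds do change? Two bonds break and one forms. C9-C6 breaks and N3-N1 breaks, while the new bond C9-N3 forms. So the carbon chain passes from C6 to N3, with its two hydrogens on C9 and the rest of the chain as drawn. Two further bonds change their order: C6-N3 rises to a double bond, and N1-N2 rises to a triple bond.

What comes out? One molecule gives two. N1 and N2 leave as dinitrogen, `N#N`, and the formal charges of the azide group are gone. The other product is `O=[C:6]=[N:3][CH2:9]CC(F)F`, an isocyanate: N3 now bears C9 and a double bond to C6, and C6 bears two double bonds, one to oxygen and one to N3.

Both barriers are electronic energies in the gas phase, counted from the reactant at its lowest located minimum, on geometries from B3LYP-D3(BJ)/def2-SVP. At B3LYP/def2-SVP this step's barrier is 36.7 kcal/mol, at B3LYP-D3(BJ)/def2-SVP 37.3 kcal/mol: a move by +0.6 kcal/mol. That move has a median of +0.3 kcal/mol in its class (203 steps computed alike) and runs from -0.2 kcal/mol to +0.6 kcal/mol in eight of ten: this step lies at the upper edge of that span. The class's median move, +0.3 kcal/mol, is small: what counts on a next step of this class computed alike is the allowance: the barrier at B3LYP/def2-SVP with the median added came within 0.5 kcal/mol of the barrier at B3LYP-D3(BJ)/def2-SVP in eight of ten or more of these steps. For this step too the sum came within the allowance: 37.0 kcal/mol, 0.3 kcal/mol from its barrier at B3LYP-D3(BJ)/def2-SVP. B3LYP-D3(BJ)/def2-SVP puts this step's barrier too high: on the same geometries ωB97M-V/def2-TZVP gives 28.4 kcal/mol.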